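`Fc1cccc([C@@H:9]2[CH2:4][CH:5]=[N:3]2)c1`

Read as drawn, the groups around the reacting atoms are few, and one of them carries all the substitution. C9 bears one hydrogen and a phenyl ring, and that ring has a fluorine at the meta position relative to C9. C4 is a methylene carbon with two hydrogens and no other group. C5 bears one hydrogen, and N3 bears neither a hydrogen nor a substituent.

The reactant, `Fc1cccc([C@@H:9]2[CH2:4][CH:5]=[N:3]2)c1`, contains a ring of four atoms, three of them carbon and one nitrogen, and this ring is fused to nothing. Going round it, C9 is bonded to C4, C4 to C5, C5 to N3, and N3 to C9. The one double bond of this ring lies between C5 and N3, and C9 is the one stereocentre of the molecule.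

The whole change is written `Fc1cccc([C@@H:9]2[CH2:4][CH:5]=[N:3]2)c1>>Fc1cccc(/[CH:9]=[N:3]\[CH:5]=[CH2:4])c1`. In it, one bond breaks, C4-C9, and the ring opens; C4-C5 rises to a double bond, N3-C9 rises to a double bond, and C5-N3 drops to a single bond. No hydrogen changes its carbon, and no bond of the phenyl ring is involved.

The product, `[CH2:4]=[CH:5]/[N:3]=[CH:9]\c1cccc(F)c1`, is an open chain running C9, N3, C5, C4, with the C5-N3 single bond between two double bonds. C4 is now a methylene end, and C5 is the carbon with one hydrogen that joins this end to N3. C9 keeps its hydrogen and its phenyl ring, so the fluorophenyl group stands at the far end of the chain from the methylene group, with its fluorine still meta to C9. The product has no stereocentre.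

For this reaction's class there is a card, counted over 44 reactions that we computed ourselves; as drawn, each is a four-electron ring opening of a 1-azetine, and each has a path that joins its two ends; all of them are computed here along the path that forms the new carbon-nitrogen double bond in the (Z) form, and start from a 1-azetine with a group at position 4, the saturated carbon on nitrogen. Energies are electronic energies at ωB97M-V/def2-TZVP//B3LYP-D3(BJ)/def2-SVP in the gas phase; a barrier counts from the minimum at the reactant end of the path. The card's barriers have a median of 39.2 kcal/mol; eight of ten lie between 35.7 kcal/mol and 42.9 kcal/mol. The card's test on itself: each member is left out in turn and given the median of the others; the mean absolute error is 1.9 kcal/mol, and 68% of the estimates lie within two kcal/mol. For this reaction the estimate, the median of the other members, is 39.2 kcal/mol. The barrier from the calculation itself is 39.2 kcal/mol. Among the card's barriers this one lies inside the span that holds eight of ten. The estimate came out exactly right, to the tenth; the card's mean error is 1.9 kcal/mol. At the saddle point, for C4-C9 eight of ten of the card's reactions have 2.13 Å to 2.17 Å, the card estimates 2.16 Å, and the calculation gives 2.16 Å. The saddle point is central, judged by how far the bond changes have come.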